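A forecaster working blind was given the structures at the two ends of the step, the bonds that change, the level of theory and the medium; it was given no number from the calculation. The step reads `C/[C:4]([CH3:9])=[CH:1]/[CH:8]=[N:2]/c1cccc(C(F)(F)F)c1>>C[C:4](=[CH2:9])/[CH:1]=[CH:8]\[NH:2]c1cccc(C(F)(F)F)c1`. The step drawn here, read from left to right, is a [1,5] sigmatropic shift of hydrogen from a methyl group, cis to the imine carbon and facing the lone pair of nitrogen, to the nitrogen of a 1-azadiene, giving a dienamine.

In the reactant, C9 is a methyl carbon on C4, and C4 bears a second methyl group as well. C4 is double-bonded to C1, C1 is joined to the imine carbon C8, and C8 is double-bonded to N2, which bears the aryl ring with its trifluoromethyl group. H9 is the hydrogen that moves: H9-C9 breaks and H9-N2 forms. Across the chain, in the same step, C9-C4 rises to a double bond, C1-C8 rises to a double bond, C4-C1 drops to a single bond and C8-N2 drops to a single bond.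

The forecaster reasoned that the barrier would come from the bridged and partly loosened geometry through which the hydrogen must pass. It thought that nitrogen at the end of the chain would lower that barrier somewhat, since nitrogen would accept the hydrogen better than carbon and its lone pair would help the cyclic array. The trifluoromethylphenyl group on N2 should make the nitrogen a slightly poorer base, and that should pull the barrier back up a little. From these effects the forecaster reasoned its way to one figure for the barrier. A shift of this kind was expected to be central by its nature, even with some pull toward the product side. That central picture should give a stretched H9-C9 and a forming H9-N2, with H9-C9 the longer of the two at the saddle point.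

For what comes next, the level is PBE0-D3(BJ)/def2-TZVP//B3LYP-D3(BJ)/def2-SVP in the gas phase, the energies are given in electronic energy with zero-point energy and a barrier is counted from the minimum at the reactant end of the path, unless something else is named. The path has a single stage. The calculation gives a barrier of 21.7 kcal/mol at PBE0-D3(BJ)/def2-TZVP//B3LYP-D3(BJ)/def2-SVP in the gas phase, in electronic energy with zero-point energy, above the minimum at the reactant end of the path. The blind forecast of 33.0 kcal/mol for the barrier in electronic energy with zero-point energy above the minimum at the reactant end of the path at PBE0-D3(BJ)/def2-TZVP//B3LYP-D3(BJ)/def2-SVP in the gas phase came out 11.3 kcal/mol too high. The overall energy balance of the step is a 2.3 kcal/mol reaction energy at PBE0-D3(BJ)/def2-TZVP//B3LYP-D3(BJ)/def2-SVP in the gas phase, in electronic energy with zero-point energy, between the minima at the two ends of the path.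

Geometry is the next question. The bond to carbon shows an H9-C9 distance of 1.10 Å at the reactant end of the path and an H9-C9 distance of 1.40 Å at the transition state. The forecast of 1.40 Å for H9-C9 came out exactly right, which counts as a hit. The bond to nitrogen shows an H9-N2 distance of 1.02 Å at the product end of the path and an H9-N2 distance of 1.32 Å at the transition state. The forecast of 1.33 Å for H9-N2 came out 0.01 Å too long, which counts as a hit.

For the bonding, the bond orders are of Wiberg's kind, in the IAO basis and the charges are IAO charges, at B3LYP-D3(BJ)/def2-SVP. The two bonds to the moving hydrogen carry H9-N2 with a bond order of 0.44 at the transition state and H9-C9 with a bond order of 0.44. The heavy-atom chain shows C9-C4 with a bond order of 1.34 and C1-C8 with a bond order of 1.38. Its other two bonds show C4-C1 with a bond order of 1.42 and C8-N2 with a bond order of 1.47. The migrating hydrogen goes with H9 with a charge of 0.16 e at the reactant end of the path and H9 with a charge of 0.22 e at the transition state. The carbon it leaves has C9 with a charge of -0.39 e at the reactant end of the path and C9 with a charge of -0.46 e at the transition state. The nitrogen it reaches has N2 with a charge of -0.28 e at the reactant end of the path and N2 with a charge of -0.25 e at the transition state.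

How far have the bonds come? H9-C9 has covered 53% of the way to its product bond order, and H9-N2 has covered 50% of the way to its product bond order. The two forming and breaking bonds have made 52% of their change in bond order on average. H9-C9 and H9-N2 are about equally far along at the transition state, and the calculation assigns a synchronicity of 0.97 at the transition state. The blind forecast that the transition state would be central holds: the saddle point is central.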